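What has to happen in this step: `c1(C[N:7](CCC[CH2:9][Br:5])C)c(Oc2c(OC)cc(Cl)cc2)cc(nc1)C>>c1c(c(cc(Cl)c1)OC)Oc1cc(ncc1C[N+:7]1(CCC[CH2:9]1)C)C.[Br-:5]`?

Begin with the bonds: N7-C9 has to form and C9-Br5 has to break. In kind, the step is a displacement of bromide by an amine of the same chain, which closes a ring. Look at what sits on the reacting atoms. N7 carries a methyl group, a methylene group joined to the pyridine ring, and a chain of four carbons. The terminal carbon of that chain is C9, which bears Br5 and two hydrogens. The chain ties N7 to C9, so both reacting centres belong to one molecule. The new ring in the product has five members. N7 carries a positive formal charge on that side, and Br5 is a separate bromide ion.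

How long are the two changing bonds at the transition state, set beside the reactant? The optimised structures have C9-Br5 measuring 1.96 Å at the path's start, and next to it 2.05 Å for N7-C9 and 2.51 Å for C9-Br5 at the transition state. For the new bond, the calculation adds N7-C9 at 1.51 Å at the end of the path.

As a second measure, the Wiberg bond orders are those of GFN2-xTB. What does each bond amount to at the saddle point? The calculation returns a bond order of 0.33 for N7-C9 at the saddle point, beside a bond order of 0.55 for C9-Br5.

How high is the barrier, and where does the step finish? Gas-phase free energy (298 K and 1 atm, low modes after Grimme) is meant, measured from the reactant-side minimum, if nothing else is said. Energies and coordinates were obtained with a neural network potential named OrbMol v2. For this ring closure the computed energies give a barrier that comes to 24.0 kcal/mol. Beside it stands a reaction energy that comes to 1.2 kcal/mol between the two end minima, where the products stay together as an ion pair. The path was followed from one starting conformer. The potential imitates ωB97M-V/def2-TZVPD. The reaction energy is uphill only because nothing solvates the ions in the gas phase: in a polar solvent such a ring closure runs downhill, to the ammonium salt.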